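Question: which bonds have to be made and broken in `C[C:9](C)=[CH:7][CH2:5][O:4]O>>C[C:9](C)([O:4]O)[CH:7]=[CH2:5]`, and what margin does the barrier of a further step of this class call for?

A class here gathers steps in which the same bonds change; in this step a carbon-oxygen bond forms, a carbon-oxygen bond breaks, a carbon-carbon single bond becomes a double bond and a carbon-carbon double bond becomes a single bond; its fellow members are steps that start from one molecule, from two public data sets, recomputed here. Membership goes by the changing bonds and by which of them share an atom, not by what else the molecule bears; the largest member has 10 non-hydrogen atoms.

C9-O4 has to be made and C5-O4 has to be broken. The reactant is an allylic hydroperoxide. Its oxygen O4 is bonded to the methylene carbon C5 and to the second oxygen of the hydroperoxy group, which carries the hydrogen. C5 is joined by a single bond to C7, a carbon with one hydrogen, and C7 is joined by a double bond to C9, which carries two methyl groups and no hydrogen. C5 and C9 are the two ends of this three-carbon chain, with C7 between them and bonded to both. At the saddle point C9, O4, C5 and C7 form a ring of four atoms. The product is a tertiary allylic hydroperoxide, in which the new bond C9-O4 gives C9 four non-hydrogen neighbours: O4, C7 and the two methyl carbons. C9-C7 drops to a single bond, C5-C7 rises to a double bond, and C5 is a terminal methylene end.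

In this class one molecule passes through the saddle point; its barriers here are measured from the minimum at the reactant end of the path, at B3LYP-D3(BJ)/def2-SVP, gas phase, on that level's own geometries and harmonic frequencies. At absolute zero the vibrations still hold energy, the zero-point energy; its change up to the saddle point corrects the electronic barrier. For this step the calculation gives 49.2 kcal/mol in electronic energy and 47.6 kcal/mol with zero-point energy: its correction is -1.6 kcal/mol. The class is counted over 284 steps: their median correction is -2.5 kcal/mol, and four in five of them fall between -3.2 kcal/mol and -1.6 kcal/mol; the step told here lies at the upper end of that range. With only the electronic barrier of a further step in hand: take off 2.5 kcal/mol, keep 0.9 kcal/mol as margin; at least four of five counted steps lay inside. 49.2 kcal/mol less 2.5 kcal/mol leaves 46.7 kcal/mol; computed: 47.6 kcal/mol; the gap, 0.9 kcal/mol, lies inside the margin.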